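`N#C[c:8]1[cH:2][cH:9]o[cH:4]1.C[C:7]([N+](=O)[O-])=[CH2:1]`

What does swapping the bromo group on C8 for a cyano group do to the height of the barrier, and to the two new bonds at the saddle point?

Let us put both pairs on the board. The cyano member is `N#C[c:8]1[cH:2][cH:9]o[cH:4]1.C[C:7]([N+](=O)[O-])=[CH2:1]>>C[C@:7]1([N+](=O)[O-])[C@H:9]2O[C@H:4]([C:8](C#N)=[CH:2]2)[CH2:1]1`, the bromo member is `Br[c:8]1[cH:2][cH:9]o[cH:4]1.C[C:7]([N+](=O)[O-])=[CH2:1]>>C[C@@:7]1([N+](=O)[O-])[C@@H:9]2O[C@@H:4]([C:8](Br)=[CH:2]2)[CH2:1]1`. The alkene partner, `[CH2:1]=[C:7](C)[N+](=O)[O-]`, is common to both; the furans are `N#C[c:8]1[cH:2][cH:9]o[cH:4]1` and `Br[c:8]1[cH:2][cH:9]o[cH:4]1`. In each case C9-C7 forms and C4-C1 forms, and the reacting atoms close a ring of six atoms in an exo arrangement. C8 itself takes on no new bond. It is the direct neighbour of C4, which does, and it is part of the ring of reacting atoms. C9, the other furan terminus, stands two atoms away from C8, across C2 on one side.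

How high is each barrier? We need a convention before any energy goes on the board: the level is ωB97M-V/def2-TZVP//B3LYP-D3(BJ)/def2-SVP in the gas phase and the energies are given in electronic energy, unless something else is named; a barrier is counted from the separated molecules. With that fixed, going from the bromo member to the cyano member raises the barrier in electronic energy above the separated molecules at ωB97M-V/def2-TZVP//B3LYP-D3(BJ)/def2-SVP in the gas phase by 2.8 kcal/mol, from 17.8 kcal/mol to 20.6 kcal/mol.

Now we walk through the saddle points, and for that we note that charges are IAO charges and bond orders are Wiberg bond orders in the IAO basis, at B3LYP-D3(BJ)/def2-SVP. The group stands next to C4. The bond we ask about at once is C4-C1, and with it the atoms around it: the two members are about the same in the C4-C1 distance, the charge on C9, the charge on C7 and the charge on C1, all at the transition state. What of C4 itself, the atom beside the changed group? There the charge on C4 at the transition state of the cyano member, 0.09 e, is more positive than that at the transition state of the bromo member, 0.06 e.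

Next we go to the remote terminus. How long is the C9-C7 contact in each member? The optimised structures say that C9-C7 at the transition state of the cyano member, 2.47 Å, is longer than that bond at the transition state of the bromo member, 2.43 Å.

Which of the two new bonds has come further within each member? For the one, C4-C1 is further along than C9-C7 at the transition state of the cyano member, and C9-C7 at the transition state of the cyano member, 2.47 Å, is longer than C4-C1, 1.89 Å. For the other, at the transition state of the bromo member, C9-C7 is less advanced than C4-C1, and C4-C1 at the transition state of the bromo member, 1.92 Å, is shorter than C9-C7, 2.43 Å. Where along the path do these saddle points lie? By the computed bond orders, the transition state is central in both members.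

Where does the step end? On the product side, the reaction energy in electronic energy between the separate, relaxed molecules of the two sides at ωB97M-V/def2-TZVP//B3LYP-D3(BJ)/def2-SVP in the gas phase for the cyano member, -14.6 kcal/mol, is higher than that for the bromo member, -17.7 kcal/mol.

One more line for the board, the barriers at the level of the geometries themselves: the barrier in electronic energy above the separated molecules at B3LYP-D3(BJ)/def2-SVP in the gas phase for the cyano member, 14.9 kcal/mol, is higher than that for the bromo member, 12.8 kcal/mol.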